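Four bonds have to be made or broken in `FC(F)c1cccc[n:6]1.Clc1ccc([C:2](=[O:1])[O:8][OH:5])cc1>>FC(F)c1cccc[n+:6]1[O-:5].Clc1ccc([C:2]([OH:1])=[O:8])cc1`: N6-O5 and H5-O1 form, while O5-H5 and O5-O8 break. The step drawn here, read from left to right, is an oxidation of a pyridine at nitrogen to its N-oxide by a peracid.

The substrate `FC(F)c1cccc[n:6]1` is a six-membered ring with one nitrogen, N6, which bears neither a hydrogen nor a substituent and has a ring carbon on each side. One of those two neighbouring carbons carries a difluoromethyl group, a single carbon bearing two fluorines and one hydrogen. The peracid `[O:1]=[C:2]([O:8][OH:5])c1ccc(Cl)cc1` is built on a benzene ring, with a chlorine on the ring carbon para to the one that bears C2. C2 is joined to that ring, to O1 by a double bond and to O8 by a single bond. O8 is linked by a single bond to O5, and O5 bears H5, the hydrogen of the peroxy acid group. Between the two ends of the step, C2-O1 drops to a single bond and O8-C2 rises to a double bond. New in `[O-:5][n+:6]1ccccc1C(F)F` is the N6-O5 bond, with a formal positive charge on N6 and a formal negative charge on O5. New in `[O:8]=[C:2]([OH:1])c1ccc(Cl)cc1` is the H5-O1 bond: the carboxylic acid group now has O1 as its hydroxyl oxygen and O8 as its carbonyl oxygen.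

Counted from the separated molecules: electronic energies, gas phase, geometries from B3LYP-D3(BJ)/def2-SVP throughout. Between B3LYP/def2-SVP and B3LYP-D3(BJ)/def2-SVP this step's barrier moves by -3.3 kcal/mol: from 14.8 kcal/mol to 11.5 kcal/mol. The median move among 58 steps of its class computed alike is -2.9 kcal/mol; eight of ten of those steps lie between -5.2 kcal/mol and -2.7 kcal/mol: this step lies inside that span. Take the barrier at B3LYP/def2-SVP of a next step computed alike and add the median of its class; the barrier at B3LYP-D3(BJ)/def2-SVP should lie within 2.3 kcal/mol of that: it held in eight of ten or more of these steps. Left as they are, this step's two barriers are 3.3 kcal/mol apart; with the median added the sum reads 11.9 kcal/mol and misses by 0.4 kcal/mol: within the allowance. This step belongs to the 58 steps counted. With the geometries unchanged, a better level, ωB97M-V/def2-TZVP, gives this step a barrier of 22.4 kcal/mol.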